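`N#CC[N:2]=[N+:9]=[N-:5].CC(=O)[C:8]#[CH:6]`

The bonds N2-C6 and N5-C8 have to be made in `N#CC[N:2]=[N+:9]=[N-:5].CC(=O)[C:8]#[CH:6]>>CC(=O)[c:8]1[n:5][n:9][n:2](CC#N)[cH:6]1`.

As drawn, from left to right, this step is a 1,3-dipolar cycloaddition of an azide to an alkyne.

What does each side hold? The left side holds two molecules. One is an azide, a chain of three nitrogens in the sequence N2, N9, N5, with a formal plus charge drawn on the middle atom N9 and a formal minus charge on the end atom N5. The other is an alkyne, whose triple bond joins C6 and C8. The right side holds one molecule, built on a ring of five atoms, three of them nitrogen and two of them carbon, and it carries no formal charges.

Which bonds are gone on the product side? None of the links between labelled atoms breaks outright. C6-C8 is a triple bond on the left and a ring bond on the right. N2-N9 and N9-N5, each drawn double in the azide, are ring bonds on the right as well.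

What sits at the reacting atoms? N2 carries a cyanomethyl group, C8 carries an acetyl group and C6 carries a hydrogen, while N5 is the bare end of the azide. The new bond N2-C6 joins the substituted nitrogen to the hydrogen-bearing carbon, and the new bond N5-C8 joins the bare nitrogen to the acetyl-bearing carbon. In the ring, C6 stands between the two substituted atoms N2 and C8.

The level is B3LYP-D3(BJ)/def2-SVP in the gas phase, for geometries and harmonic frequencies too; each reaction energy is the difference between the separate, relaxed molecules of the two sides: what the product side has, less what the reactant side has; the class is one in which two molecules become one. For this step the calculation gives a reaction energy of -79.7 kcal/mol in electronic energy and of -74.7 kcal/mol with zero-point energy: its correction is +5.0 kcal/mol. Zero-point energy is what vibrations hold even at absolute zero; two molecules end as one, so free motion has turned into further vibrations, and the product side holds more zero-point energy. For the 22,029 computed steps of whatever class in which two molecules become one, the largest with 28 non-hydrogen atoms, the corrections have their median at +4.5 kcal/mol; +3.4 kcal/mol to +5.6 kcal/mol holds four in five; for a similar step of a class not counted here: add 4.5 kcal/mol to its electronic reaction energy; margin 1.1 kcal/mol. That count is mostly of cycloadditions, though, and a whole class of any kind can lie outside its margin. For the 427 steps counted in this class alone the correction has a median of +4.9 kcal/mol and spans +4.3 kcal/mol to +5.3 kcal/mol in four cases of five; the step told here stands inside that range. The reaction energy with zero-point energy of a further step of this class is estimated by its electronic reaction energy plus 4.9 kcal/mol, the margin being 0.6 kcal/mol, as far as that range reaches from the median; a margin here is on the correction alone, not on the reaction energy's own accuracy. For this step the coarser estimate is -75.2 kcal/mol, the computed value -74.7 kcal/mol: 0.5 kcal/mol away, inside the coarser rule's margin of 1.1 kcal/mol. The class's rule, worked likewise: -79.7 kcal/mol plus 4.9 kcal/mol gives -74.8 kcal/mol, 0.1 kcal/mol from the computed -74.7 kcal/mol, inside the class's margin of 0.6 kcal/mol; of the two the class's rule lands nearer.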